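Notes to self, reading off the drawing which groups sit on the reacting atoms: `C[CH2:3]C[C@H:2](C)[O:7]N>>C[C@@H:3]1C[C@@H:2]1C.N[OH:7]`. The steps of one class all share one pattern of changing bonds between the same elements; in this step a carbon-carbon bond forms, a hydrogen-oxygen bond forms, a carbon-hydrogen bond breaks and a carbon-oxygen bond breaks; the members are steps that start from one molecule, taken from two public data sets and computed anew. Of a structure only the changing bonds, and which of them have an atom in common, decide on membership; 10 non-hydrogen atoms is the largest member's size.

The reactant, `C[CH2:3]C[C@H:2](C)[O:7]N`, is one open chain of five carbons, drawn without formal charges. C2 is the second carbon of that chain and bears a methyl group, one hydrogen and an aminooxy group, attached through O7, and O7 carries the amino group. C3 is the fourth carbon, a methylene with a methyl group on it, and its two hydrogens are H3 and one unnamed hydrogen. One unlabelled methylene links C2 to C3, and C2 is a stereocentre as drawn. Two bonds break and two form. C3-H3 breaks and O7-H3 forms, and C2-O7 breaks and C2-C3 forms in the same step. At the saddle point C2, C3, H3 and O7 form a ring of four atoms.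

New in `C[C@@H:3]1C[C@@H:2]1C` is a three-membered ring made of C2, C3 and the methylene between them. C2 and C3 now each bear one methyl group and one hydrogen, and each carries a stereo mark as drawn. The second product, `N[OH:7]`, is hydroxylamine, with the former H3 now on O7.

In this class one molecule passes through the saddle point; level, geometries and harmonic frequencies: B3LYP-D3(BJ)/def2-SVP; an ideal gas, 298.15 K, 1 atm; barriers count from the minimum at the reactant end of the path. Three terms lead from the electronic barrier to the free energy of activation: zero-point energy, thermal enthalpy, and minus the temperature times the entropy, each as a change. The electronic barrier of this step, 84.0 kcal/mol, becomes 77.6 kcal/mol in free energy: the correction amounts to -6.4 kcal/mol. -0.2 kcal/mol is the entropy term by itself: translation and nearly all rotation of the single molecule carry through to the saddle point unchanged. 34 of this class's steps give a median correction of -4.8 kcal/mol; their middle four fifths span -6.7 kcal/mol to -3.3 kcal/mol; the step told here lies inside that range. With only the electronic barrier of a further step in hand: take off 4.8 kcal/mol, keep 1.9 kcal/mol as margin; at least four of five counted steps lay inside. On this step the rule predicts 79.2 kcal/mol, the calculation finds 77.6 kcal/mol, 1.6 kcal/mol away, inside the margin.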